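`CC(C)[C@@H:2]([CH2:6][CH:1]=[CH2:7])[CH:8]=[CH2:3]`

The ring in which the bonds change holds six atoms at the saddle point, C2, C6, C1, C7, C3 and C8, in the shape of a boat, and the step that passes through it is `CC(C)[C@@H:2]([CH2:6][CH:1]=[CH2:7])[CH:8]=[CH2:3]>>CC(C)/[CH:2]=[CH:8]/[CH2:3][CH2:7][CH:1]=[CH2:6]`. In the reactant, C2 is a stereocentre that carries a hydrogen, the isopropyl group, the methylene carbon C6 and the vinyl carbon C8. C6 is bonded to C1, and C1 is doubly bonded to the terminal methylene carbon C7; these three carbons form an allyl group on C2. C8 is doubly bonded to the terminal methylene carbon C3, and these two carbons form the vinyl group on C2. Read along the skeleton, the six carbons make one open chain, C7, C1, C6, C2, C8, C3, with a double bond at each end and the bond C6-C2 at its middle. The two chain ends, C7 and C3, share no bond in the reactant. The drawn product shows which bonds must change: C7-C3 forms and C6-C2 breaks. Each double bond moves by one position along the chain: C1-C6 rises to a double bond and C7-C1 drops to a single bond, and C2-C8 rises to a double bond and C8-C3 drops to a single bond. No atom enters or leaves, so reactant and product are isomers. In the product, C6 is a terminal methylene carbon, C1 is its vinyl partner, and the methylene carbons C3 and C7 separate the two double bonds. C2 is a stereocentre no longer: it holds the isopropyl group and a hydrogen and is doubly bonded to C8, with the isopropyl group and C3 drawn trans across that bond.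

Each number in a solvent rests on single points at the gas-phase geometries, in electronic energy at B3LYP-D3(BJ)/def2-SVP, and is set against the gas phase; the barrier is counted from the minimum at the reactant end of the path; up to 0.5 kcal/mol counts as about the same. The passage from the diene to its isomer carries a barrier of 38.6 kcal/mol in the gas phase in the calculation. With the conductor-like model, acetonitrile lowers the barrier by 0.1 kcal/mol; toluene lowers it by 0.1 kcal/mol: both count as about the same as in the gas phase. With SMD, acetonitrile lowers the barrier by 0.5 kcal/mol; toluene lowers it by 0.4 kcal/mol: both count as about the same as in the gas phase. The conductor-like model and SMD lie within 0.5 kcal/mol of each other in the barrier, for each solvent. By charge is meant the IAO charge. The labelled atoms are the six chain carbons as drawn, C2, C6, C1, C7, C3 and C8, and the bonds that change at them are C7-C3, which forms, C6-C2, which breaks, C1-C6 and C2-C8, which rise to double bonds, and C7-C1 and C8-C3, which drop to single bonds. The labelled atoms bear about as much charge, whatever its sign, at the transition state as at the reactant end of the path. In every 100 steps computed alike whose labelled atoms bear about as much charge, signs aside, at the transition state, acetonitrile in the conductor-like model lowers the barrier in 51, raises it in 16 and leaves it about the same in 33: this step belongs to the 33 with about the same barrier; in SMD acetonitrile leaves this step's barrier about the same. This step's gas-phase barrier is better taken from ωB97M-V/def2-TZVP, which on the same geometries gives 46.5 kcal/mol.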